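The first thought at the sight of `c1c(/C=C\c2ccc3c(c2)no[n+]3[O-:1])ccc(c1)C([O-])=O.C=C[CH2:6][Br:4]>>c1c(ccc(C(=O)[O-])c1)/C=C\c1cc2no[n+]([O:1][CH2:6]C=C)c2cc1.[Br-:4]` would be a backside attack at the allylic carbon C6, with O1 coming in and Br4 leaving along the same axis.

The drawing shows two reactants. In the substrate, O1 carries a formal negative charge and sits on a ring nitrogen with a formal positive charge. That nitrogen belongs to a ring of five atoms fused to a benzene ring, and a two-carbon alkene bridge links this ring system to a second benzene ring bearing the carboxylate. In the allyl bromide, Br4 sits on the methylene carbon C6. O1-C6 forms and C6-Br4 breaks. In the products, O1 carries the allyl group and Br4 is bromide.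

The neighbouring vinyl group might help a little. The forecaster judged O1 a poor nucleophile all the same. It reasoned that the charge on O1 was formal only, since its density would spread into the electron-poor ring. The forecaster thought the distant carboxylate could give only a weak electrostatic push. The forecaster argued that the step would amount to charge separation, with negative charge building on Br4 and positive charge on the ring. The forecaster concluded that the reaction should be clearly uphill and that its barrier should stand far above that of an anionic displacement. An uphill step with a weak nucleophile should have a late transition state. The forecaster expected C6-Br4 to be strongly stretched there. The forming O1-C6 should remain long, since a poor nucleophile should bind only weakly.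

The step is an SN2 attack on an alkyl halide by an anion.

A neural network potential named OrbMol v2 supplied both geometries and energies.

Barriers start from the two partners' complex, as gas-phase free energy (low modes after Grimme, 298 K, 1 atm), unless noted.

Bond orders (Wiberg) and charges were computed with GFN2-xTB.

How high is the climb? For this step the computation gives a barrier of 39.3 kcal/mol; the blind forecast of 36.0 kcal/mol for the barrier proved 3.3 kcal/mol too low. The path was traced from one initial conformer.

Now the new bond. The product side has O1-C6 at 1.51 Å at the product end of the path. The saddle point has an O1-C6 distance of 1.73 Å in the transition structure. The guess of 1.95 Å for O1-C6 turned out 0.22 Å too long. The same structure shows a bond order of 0.60 for O1-C6.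

Next comes the bond to bromide. The reactant side has a C6-Br4 separation of 1.97 Å at the path's start. The saddle point carries a bond order of 0.16 for C6-Br4 at the saddle point. In the optimised structure there, the distance is C6-Br4 at 2.79 Å at the saddle point; the forecast of 2.55 Å for C6-Br4 proved 0.24 Å too short. The potential mimics ωB97M-V with def2-TZVPD.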